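`COCc1ccc[c:1]([N:9]=[N+:3]=[N-:5])[n:8]1`

The ring nitrogen N8 of a pyridine has a carbon on either side. One of them, C1, carries the azide group, attached through N9, with N3 in the middle and N5 at the free end. The other carbon next to N8 carries the methoxymethyl group. The terminal nitrogen of the azide and the ring nitrogen are therefore held on neighbouring positions.

What changes between the two ends? The step as drawn is `COCc1ccc[c:1]([N:9]=[N+:3]=[N-:5])[n:8]1>>COCc1ccc[c:1]2[n:9][n:3][n:5][n:8]12`. One bond forms, N8-N5, and none breaks as drawn. The product carries a five-membered ring fused to the six-membered one.

As drawn, from left to right, this step is an azide-tetrazole ring closure.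

How high should the climb be? One would expect N5 to swing toward N8 and the azide to bend at N3 as the gap shortens. The forecaster reasoned that bending an azide costs energy and that the lone pair of N8 must be committed to a sigma bond. It reasoned that some of the pyridine's character would be sacrificed. These costs should set the height of the barrier.

And the balance of the whole step? The forecaster reasoned that the new nitrogen-nitrogen sigma bond and the stabilisation of the tetrazole ring should count as the gain. It thought the cost should lie in trading the strong cumulated azide bonds for weaker single bonds and in some lost pyridine character. It expected these terms to nearly cancel, with the fused tetrazole on the downhill side.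

What follows is electronic energy at ωB97M-V/def2-TZVP on geometries from B3LYP-D3(BJ)/def2-SVP in the gas phase, with each barrier counted from the reactant at its lowest located minimum, wherever nothing else is named. The calculation finds a barrier of 20.2 kcal/mol at ωB97M-V/def2-TZVP//B3LYP-D3(BJ)/def2-SVP in the gas phase, in electronic energy, above the reactant at its lowest located minimum. The blind forecast of 22.0 kcal/mol for the barrier in electronic energy above the reactant at its lowest located minimum at ωB97M-V/def2-TZVP//B3LYP-D3(BJ)/def2-SVP in the gas phase came out 1.8 kcal/mol too high, which counts as a hit.

What becomes of that number in other kinds of energy? Zero-point energy comes next, and with it the saddle point stands at a barrier of 20.0 kcal/mol at ωB97M-V/def2-TZVP//B3LYP-D3(BJ)/def2-SVP in the gas phase, in electronic energy with zero-point energy, above the reactant at its lowest located minimum. The enthalpy of activation is the difference in enthalpy between the saddle point and the reactant, the heat taken up in reaching the saddle point at constant pressure. The thermal correction brings a barrier of 19.3 kcal/mol at ωB97M-V/def2-TZVP//B3LYP-D3(BJ)/def2-SVP in the gas phase, in enthalpy, above the reactant at its lowest located minimum. Free energy gives a barrier of 21.1 kcal/mol at ωB97M-V/def2-TZVP//B3LYP-D3(BJ)/def2-SVP in the gas phase, in free energy (harmonic, 1 atm), above the reactant at its lowest located minimum. The treatment of low modes leads to a barrier of 20.8 kcal/mol at ωB97M-V/def2-TZVP//B3LYP-D3(BJ)/def2-SVP in the gas phase, in free energy (low modes after Grimme, 1 atm), above the reactant at its lowest located minimum. A change of standard state brings a barrier of 21.1 kcal/mol at ωB97M-V/def2-TZVP//B3LYP-D3(BJ)/def2-SVP in the gas phase, in free energy (harmonic, 1 M), above the reactant at its lowest located minimum and a barrier of 20.8 kcal/mol at ωB97M-V/def2-TZVP//B3LYP-D3(BJ)/def2-SVP in the gas phase, in free energy (low modes after Grimme, 1 M), above the reactant at its lowest located minimum.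

From where is the climb counted? So far every barrier has shared one zero. A second zero gives a barrier of 20.0 kcal/mol at ωB97M-V/def2-TZVP//B3LYP-D3(BJ)/def2-SVP in the gas phase, in electronic energy, above the minimum at the reactant end of the path.

Where does the step lead? The step has a -4.9 kcal/mol reaction energy at ωB97M-V/def2-TZVP//B3LYP-D3(BJ)/def2-SVP in the gas phase, in electronic energy, between the reactant and the product, each at its lowest located minimum. The blind forecast of -4.0 kcal/mol for the reaction energy in electronic energy between the reactant and the product, each at its lowest located minimum at ωB97M-V/def2-TZVP//B3LYP-D3(BJ)/def2-SVP in the gas phase came out 0.9 kcal/mol too high, which counts as a hit. The path has a -4.6 kcal/mol reaction energy at ωB97M-V/def2-TZVP//B3LYP-D3(BJ)/def2-SVP in the gas phase, in electronic energy, between the minima at the two ends of the path. It also has a 0.7 kcal/mol reaction energy at B3LYP-D3(BJ)/def2-SVP in the gas phase, in electronic energy, between the minima at the two ends of the path.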